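What sits at the reacting atoms? In `C[C:8](Cl)=[CH2:5].Fc1cc(F)cc([C:10](=[O:2])[O:7][OH:1])c1>>C[C@:8]1(Cl)[CH2:5][O:1]1.Fc1cc(F)cc([C:10]([OH:2])=[O:7])c1`, C8 carries a methyl group and a chlorine, C5 is a bare methylene end of the double bond, and the peroxide O1-O7 hangs on the carbon C10 of an acid group whose ring bears two fluorines. As drawn, from left to right, this step is an epoxidation of an alkene by a peracid (the Prilezhaev reaction). Which bonds have to change? C5-O1 and C8-O1 form, O1-O7 and O1-H1 break, and H1-O2 forms; C5-C8 and C10-O2 drop to single bonds, and O7-C10 rises to a double bond.

What would one expect from the structures alone? The forecaster reasoned that electron density on the double bond would control the barrier. The forecaster thought that the chlorine on C8 would more than cancel the help of the methyl group. The forecaster reasoned that the two fluorines would activate the peracid and lower the barrier somewhat. The forecaster expected a barrier a bit above that of a simple monosubstituted alkene. The forecaster also argued that a weak peroxide bond and a pi bond would be traded for two carbon-oxygen bonds and a strengthened carbonyl. A strongly exothermic step should result, with the chlorine trimming the release slightly.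

Before any number, its terms need fixing: here the level is ωB97M-V/def2-TZVP//B3LYP-D3(BJ)/def2-SVP in the gas phase, energies are told in electronic energy and a barrier is measured from the separated molecules, save where something else is named. How high is the saddle point, then? The calculation finds a 23.8 kcal/mol barrier above the separated molecules, in electronic energy at ωB97M-V/def2-TZVP//B3LYP-D3(BJ)/def2-SVP in the gas phase. As to the height of this climb, the blind forecast of 18.5 kcal/mol for the barrier in electronic energy above the separated molecules at ωB97M-V/def2-TZVP//B3LYP-D3(BJ)/def2-SVP in the gas phase came out 5.3 kcal/mol too low.

Is that the only figure one may quote? Adding the zero-point term brings a 23.5 kcal/mol barrier above the separated molecules, in electronic energy with zero-point energy at ωB97M-V/def2-TZVP//B3LYP-D3(BJ)/def2-SVP in the gas phase. Enthalpy gives a 23.6 kcal/mol barrier above the separated molecules, in enthalpy at ωB97M-V/def2-TZVP//B3LYP-D3(BJ)/def2-SVP in the gas phase. Free energy brings a 34.7 kcal/mol barrier above the separated molecules, in free energy (harmonic, 1 atm) at ωB97M-V/def2-TZVP//B3LYP-D3(BJ)/def2-SVP in the gas phase. How large is that step on the geometry's own method? At B3LYP-D3(BJ)/def2-SVP in the gas phase, free energy (harmonic, 1 atm) in place of electronic energy raises the barrier, counted from the separated molecules, by 10.9 kcal/mol. The low modes are a further choice, and that choice yields a 36.4 kcal/mol barrier above the separated molecules, in free energy (low modes after Grimme, 1 atm) at ωB97M-V/def2-TZVP//B3LYP-D3(BJ)/def2-SVP in the gas phase.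

One more convention must be checked. The standard state of a free energy for dissolved molecules is the fixed reference concentration at which each species is taken to stand. That convention yields a 32.8 kcal/mol barrier above the separated molecules, in free energy (harmonic, 1 M) at ωB97M-V/def2-TZVP//B3LYP-D3(BJ)/def2-SVP in the gas phase. With the low modes treated as before, the figure is a 34.5 kcal/mol barrier above the separated molecules, in free energy (low modes after Grimme, 1 M) at ωB97M-V/def2-TZVP//B3LYP-D3(BJ)/def2-SVP in the gas phase.

From where should the count start? The two partners can meet in a complex, and from that minimum the calculation gives a 29.9 kcal/mol barrier above the complex of the two partners, in electronic energy at ωB97M-V/def2-TZVP//B3LYP-D3(BJ)/def2-SVP in the gas phase. The same start yields a 29.0 kcal/mol barrier above the complex of the two partners, in free energy (harmonic, 1 atm) at ωB97M-V/def2-TZVP//B3LYP-D3(BJ)/def2-SVP in the gas phase.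

Where does the step lead? The two sides show a -51.4 kcal/mol reaction energy between the separate, relaxed molecules of the two sides, in electronic energy at ωB97M-V/def2-TZVP//B3LYP-D3(BJ)/def2-SVP in the gas phase. The blind forecast of -52.0 kcal/mol for the reaction energy in electronic energy between the separate, relaxed molecules of the two sides at ωB97M-V/def2-TZVP//B3LYP-D3(BJ)/def2-SVP in the gas phase came out 0.6 kcal/mol too low, which counts as a hit. The path has a -55.3 kcal/mol reaction energy between the minima at the two ends of the path, in electronic energy at ωB97M-V/def2-TZVP//B3LYP-D3(BJ)/def2-SVP in the gas phase. Its geometry method has a -55.4 kcal/mol reaction energy between the minima at the two ends of the path, in electronic energy at B3LYP-D3(BJ)/def2-SVP in the gas phase.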